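Question: what does exchanging the 3,5-difluorophenyl group for the dimethylcarbamoyl group on the aldehyde do to the barrier and the transition state of its ring closure with a bromine-bearing diene?

The ring in which the bonds change can be read from the labelled reaction of the 3,5-difluorophenyl member, `Br/[CH:6]=[CH:8]/[CH:2]=[CH2:7].Fc1cc(F)cc(C[CH:5]=[O:4])c1>>Fc1cc(F)cc(C[C@H:5]2[C@@H:6](Br)[CH:8]=[CH:2][CH2:7][O:4]2)c1`: its six atoms are C5, O4, C7, C2, C8 and C6. The dimethylcarbamoyl member uses the same six atoms: `Br/[CH:6]=[CH:8]/[CH:2]=[CH2:7].CN(C)C(=O)C[CH:5]=[O:4]>>CN(C)C(=O)C[C@H:5]1[C@@H:6](Br)[CH:8]=[CH:2][CH2:7][O:4]1`. C6-C5 forms, and C7-O4 forms. C5-O4 drops to a single bond, C6-C8 drops to a single bond, C2-C7 drops to a single bond, and C8-C2 rises to a double bond.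

The diene `[CH2:7]=[CH:2]/[CH:8]=[CH:6]/Br` is common to both reactions; only the aldehyde varies, `[O:4]=[CH:5]Cc1cc(F)cc(F)c1` in one and `CN(C)C(=O)C[CH:5]=[O:4]` in the other. The varied group is attached to the methylene on C5, an atom of the forming bond C6-C5. The group itself stands on no reacting atom: the methylene lies between, and the group stays outside the ring.

What does this change do to the barrier? How long is C6-C5 at the transition state, the bond at the carbon next to that methylene? How long is C7-O4, the bond at the oxygen of the same carbonyl? How far has each come?

Unless something else is named, an energy here is an electronic energy at ωB97M-V/def2-TZVP on geometries from B3LYP-D3(BJ)/def2-SVP in the gas phase and a barrier is counted from the separated molecules. For the barrier, from the dimethylcarbamoyl member to the 3,5-difluorophenyl member the barrier in electronic energy above the separated molecules at ωB97M-V/def2-TZVP//B3LYP-D3(BJ)/def2-SVP in the gas phase goes down by 2.6 kcal/mol, from 25.1 kcal/mol to 22.5 kcal/mol.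

Now to the two transition states. In each member the transition state is endo, with the six reacting atoms in a ring. The bond orders are of Wiberg's kind, in the IAO basis, at B3LYP-D3(BJ)/def2-SVP. Taking C6-C5 and then C7-O4, each by its distance and its progress in bond order, the two members are about the same in the C6-C5 distance, the C7-O4 distance, the share of its change in bond order that C6-C5 has made and the share of its change in bond order that C7-O4 has made, all at the transition state. As for its place on the path, the transition state is central in both members.

The step ends at `Fc1cc(F)cc(C[C@@H]2OCC=C[C@@H]2Br)c1` for the 3,5-difluorophenyl member and at `CN(C)C(=O)C[C@@H]1OCC=C[C@@H]1Br` for the dimethylcarbamoyl member. Each product has a six-membered ring with one oxygen and one carbon-carbon double bond, and the bromine stands on the ring carbon next to the one that bears the side chain. Between the two ends of the step, the reaction energy in electronic energy between the separate, relaxed molecules of the two sides at ωB97M-V/def2-TZVP//B3LYP-D3(BJ)/def2-SVP in the gas phase for the dimethylcarbamoyl member, -31.7 kcal/mol, and that for the 3,5-difluorophenyl member, -31.0 kcal/mol, are about the same.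

The method that supplied the geometries has its own account of the two barriers: the barrier in electronic energy above the separated molecules at B3LYP-D3(BJ)/def2-SVP in the gas phase for the dimethylcarbamoyl member, 19.5 kcal/mol, is higher than that for the 3,5-difluorophenyl member, 15.8 kcal/mol.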